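`[F:3][C:6][F:2].CC[C:1]#[C:5]c1c(F)c(F)c(F)c(F)c1F`

Look at the atoms C6, C1 and C5 in `[F:3][C:6][F:2].CC[C:1]#[C:5]c1c(F)c(F)c(F)c(F)c1F>>CC[C:1]1=[C:5](c2c(F)c(F)c(F)c(F)c2F)[C@@:6]1([F:3])[F:2]`: which bonds have to be made between them, and which have to be broken? As drawn, from left to right, this step is an addition of a singlet carbene to an alkyne (a cyclopropene forms). Two bonds have to be made, C6-C1 and C6-C5, and both of them end at the same carbon, C6. And what has to be broken? Of the bonds in the drawing, none goes outright: C1-C5 is a triple bond on the left and a double bond on the right, and its two atoms stay joined. What are the two molecules on the left? One is difluorocarbene, a single carbon, C6, whose only neighbours are the two fluorines F3 and F2. The other is an alkyne with a carbon substituent at each end of its triple bond. At C1 sits an ethyl group, a chain of two carbons. At C5 sits a pentafluorophenyl group, a six-membered carbon ring that bears five fluorines, one on every ring carbon except the one bonded to C5. That ring has no hydrogen. And the right side? It holds one molecule, a cyclopropene, whose three-membered ring is made up of C1, C5 and C6. C6 has four neighbours there: C1, C5, F3 and F2. On the left, C1 and C5 each have two neighbours; on the right, each has three, and C6 is the new one.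

Reaction energies are differences between the separate, relaxed molecules of the two sides; the geometries come from B3LYP-D3(BJ)/def2-SVP and stay the same at both levels; the energies are electronic, in the gas phase. This step's reaction energy is -53.3 kcal/mol at B3LYP/def2-SVP and -57.5 kcal/mol at B3LYP-D3(BJ)/def2-SVP; that is a shift of -4.2 kcal/mol. Within the class, over 239 counted steps, the median shift is -4.7 kcal/mol, with eight of ten between -7.8 kcal/mol and -3.3 kcal/mol; this step is among those counted and lies inside that span. Given a further step of the class, the reaction energy at B3LYP-D3(BJ)/def2-SVP is estimated as the one at B3LYP/def2-SVP less 4.7 kcal/mol, allowing 3.1 kcal/mol, that span's farthest reach from its median; such a margin covers the move from one level to the other and says nothing of the error left at the second. Applied to this step, the rule turns -53.3 kcal/mol into -58.0 kcal/mol (less 4.7 kcal/mol), where B3LYP-D3(BJ)/def2-SVP gives -57.5 kcal/mol, a gap of 0.5 kcal/mol, inside the margin. With the geometries unchanged, a better level, ωB97M-V/def2-TZVP, gives this step a reaction energy of -51.2 kcal/mol.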